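Bonds to make and break here, read off `NC(=O)[N:9]1C[CH2:4]1>>NC(=O)[NH+:9]1C[CH-:4]1`: N9-H4 and C4-H4. A hydrogen-nitrogen bond forms and a carbon-hydrogen bond breaks: this step and the other members of its class, steps that start from one molecule, taken from two public data sets and computed anew, share this pattern of bonds. Membership goes by the changing bonds and by which of them share an atom, not by what else the molecule bears; the largest member has 9 non-hydrogen atoms.

The reactant is a three-membered ring of N9, C4 and one further carbon, an unlabelled methylene. N9 is the one heteroatom in that ring. It has three single bonds: one to C4, one to the unlabelled methylene carbon, and one out of the ring to the carbonyl carbon of a carboxamide group, whose carbonyl carbon also bears a terminal amino group. As drawn, N9 carries no hydrogen and no formal charge. C4 is a methylene too: it bears H4 and a second hydrogen, and its two other bonds are both ring bonds. Note for later: H4 starts on C4, and C4 is bonded directly to N9, which makes this a hydrogen shift between two neighbouring atoms. What is new in the product is the N9-H4 bond: N9 now bears the former H4 and a formal positive charge, while C4, with H4 gone, bears one hydrogen and a formal negative charge, the two charges on neighbouring ring atoms.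

Electronic energies in the gas phase, barriers from the minimum at the reactant end of the path; both levels on geometries from B3LYP-D3(BJ)/def2-SVP. -0.3 kcal/mol: by so much this step's barrier moves from B3LYP-D3(BJ)/def2-SVP, 70.0 kcal/mol, to ωB97M-V/def2-TZVP, 69.7 kcal/mol. Eight of ten of the 223 steps of its class computed alike show a move between -2.2 kcal/mol and +1.9 kcal/mol, with a median of -0.8 kcal/mol: this step lies inside that span. The class moves by -0.8 kcal/mol in the median, by less than its allowance; on a single step the median may help or not; the barrier at ωB97M-V/def2-TZVP of a next step computed alike is estimated by its barrier at B3LYP-D3(BJ)/def2-SVP with the class's median added, give or take 2.7 kcal/mol: eight of ten or more of the counted steps lay inside. Left as it stands, this step's 70.0 kcal/mol at B3LYP-D3(BJ)/def2-SVP lies 0.3 kcal/mol from its barrier at ωB97M-V/def2-TZVP; the class's median added gives a sum of 69.2 kcal/mol, 0.5 kcal/mol away: within the allowance; for this one step adding the median widens the miss. This step is itself among the 223 steps counted.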